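`Cl[C:5]#[N+:9][O-:8].FC(F)(F)Oc1ccc([C:4]#[N:2])cc1>>FC(F)(F)Oc1ccc(-[c:4]2[o:8][n:9][c:5](Cl)[n:2]2)cc1`

`[CH:5]#[N+:9][O-:8].FC(F)(F)Oc1ccc([C:4]#[N:2])cc1>>FC(F)(F)Oc1ccc(-[c:4]2[o:8][n:9][cH:5][n:2]2)cc1`

As drawn, from left to right, either reaction is a 1,3-dipolar cycloaddition of a nitrile oxide to a cyano group.

The chloro member and the hydrogen member share one nitrile and one set of new bonds. The nitrile is a benzene ring with two groups opposite each other. One is the cyano group, with C4 attached to the ring and triple-bonded to N2. The other is a trifluoromethoxy group, attached to the ring through its oxygen and standing at the opposite end of the ring from the reacting atoms. The second partner is a nitrile oxide, a chain of three atoms: C5, N9 and O8. C5 is triple-bonded to N9, N9 carries a formal plus charge and O8 a formal minus charge.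

In both reactions two bonds form. C5-N2 joins the carbon end of the nitrile oxide to the cyano nitrogen, and O8-C4 joins its oxygen end to the cyano carbon. As drawn, no bond breaks. The five atoms close into a five-membered ring that runs C4, O8, N9, C5, N2, and the formal charges are gone.

The one group that changes is the group on C5: a chlorine atom in the chloro member, a hydrogen atom in the hydrogen member. It sits directly on an atom that gains a bond. Each product has the benzene ring on C4 of the new ring, with chlorine on C5 in the chloro member and hydrogen on C5 in the hydrogen member.

Electronic energy and the level B3LYP-D3(BJ)/def2-SVP apply to every barrier here; either member's barrier starts from the separated molecules; one set of geometries, from the gas phase, serves both media; which barrier is the lower is said only for gaps over 1.0 kcal/mol.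

In the gas phase one finds a barrier of 6.5 kcal/mol for the chloro member and of 11.8 kcal/mol for the hydrogen member; the chloro member's is the lower by 5.3 kcal/mol.

The chloro member's barrier stands at 11.0 kcal/mol and the hydrogen member's at 16.1 kcal/mol in a conductor-like polarizable continuum model of acetonitrile: the chloro member has the lower barrier, by 5.1 kcal/mol.

The chloro member's barrier moves by +4.5 kcal/mol from the gas phase to the conductor-like model of acetonitrile, the hydrogen member's by +4.3 kcal/mol; the gap, the hydrogen member's barrier less the chloro member's, goes from +5.3 kcal/mol to +5.1 kcal/mol: a move of 0.2 kcal/mol.

Among 60 counted pairs that 45 reactions of the class form, the same change of medium moves a barrier by 4.0 kcal/mol in the median and a pair's gap by 0.2 kcal/mol, sizes without sign; eight of ten gaps move by 0.7 kcal/mol or less; among the 44 pairs with a called gap in the gas phase the order is the same in the conductor-like model of acetonitrile for 38, the other way round for none and too close to call for 6; this pair is one of those counted.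

When a further pair of the class is taken up, carry the gap over from the gas phase to the conductor-like model of acetonitrile unchanged and allow 0.7 kcal/mol, which covers eight cases of ten; the barriers themselves move at least twice as far: 4.0 kcal/mol in the median against 0.2 kcal/mol; the 0.7 kcal/mol comes from the spread of the gaps' moves and says nothing of the error of the continuum model.

Worked on this pair: a move of 0.2 kcal/mol, within the allowance of 0.7 kcal/mol; the pair's order holds: the chloro member has the lower barrier in the gas phase and in the conductor-like model of acetonitrile.

How often such an estimate holds was counted on some computed cases of the class; for further cases it may hold less often.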